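Notes to self on the cyano shift pair. Read the drawings before anything else. The hydrogen member is `C[CH:5]([C:9]#N)[CH:8]=[O:1]>>C/[CH:5]=[CH:8]\[O:1][C:9]#N`, the methyl member `C[C:5](C)([C:9]#N)[CH:8]=[O:1]>>C[C:5](C)=[CH:8][O:1][C:9]#N`. In both reactants C5 carries the cyano group through C9, the formyl group through C8, and one methyl group. The fourth place on C5 is what varies: a hydrogen in `CC(C#N)C=O`, a second methyl group in `CC(C)(C#N)C=O`. The varied group therefore sits directly on a reacting atom, the carbon that gives up the cyano group.

What has to happen can be read off the two sides. C5-C9 breaks and C9-O1 forms. C5-C8 rises to a double bond, and C8-O1 drops to a single bond. The reacting atoms C5, C8, O1 and C9 form a ring of four atoms at the transition state. The product is one molecule in each case, `C/C=C\OC#N` and `CC(C)=COC#N`.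

Now the blind forecast, made from the structures alone. The forecaster pictured a charge-separated transition state, with the leaving cyano fragment expected to carry extra electrons. It reasoned that the three-atom unit of C5, C8 and O1 would then look like a cation, with positive charge on C5. The forecaster argued that alkyl groups on C5 should stabilise such a charge, so that two methyl groups should help more than one methyl group and a hydrogen. It also thought that the more substituted alkene in the product would push the same way. The forecaster concluded that the methyl member should have the lower barrier, and it expected the charge effect at C5 to be the main contributor.

Conventions before any number: energies are given in electronic energy at B3LYP-D3/TZVP in the gas phase, unless something else is named, and a barrier is counted from the reactant as the data set optimised it on its own. The energies are the RGD1 data set's own, at B3LYP-D3/TZVP; the set assigned each saddle point to its reaction with a trained classifier and reports no path followed from any of them at a DFT level; bond orders and charges are ours, at B3LYP-D3(BJ)/def2-SVP on the data set's geometries.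

On the two barriers: the blind forecast that the methyl member would have the lower barrier holds: the barrier in electronic energy at B3LYP-D3/TZVP in the gas phase (above the reactant as the data set optimised it on its own) for the hydrogen member, 90.6 kcal/mol, is higher than that for the methyl member, 88.5 kcal/mol. For the difference itself the calculation gives that the barrier in electronic energy at B3LYP-D3/TZVP in the gas phase (above the reactant as the data set optimised it on its own) of the methyl member lies 2.1 kcal/mol below that of the hydrogen member. On the size of the gap: the blind forecast of 4.0 kcal/mol for the gap by which the methyl member would lie below the other, both barriers taken in electronic energy at B3LYP-D3/TZVP in the gas phase (above the reactant as the data set optimised it on its own), came out 1.9 kcal/mol too large, which counts as a hit.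

Next, the two transition states side by side. A note on terms: by bond order is meant the Wiberg bond order in the IAO basis, by charge the IAO charge, at B3LYP-D3(BJ)/def2-SVP on the data set's geometries. The varied group stands on C5. The bonds to ask about are C5-C9 and C9-O1, along with the atoms at their ends, and the calculation finds that the two members are about the same in the share of its change in bond order that C9-O1 has made, the share of its change in bond order that C5-C9 has made, the charge on C9 and the charge on O1, all at the transition state. What differs is C5 itself, where the calculation gives that the charge on C5 at the transition state of the hydrogen member, -0.25 e, is more negative than that at the transition state of the methyl member, -0.08 e. By this measure, the blind forecast of a positive charge on C5 does not hold for either member. Finally the product side, where the calculation finds that the reaction energy in electronic energy at B3LYP-D3/TZVP in the gas phase (between the molecules of the two sides, each as the data set optimised it on its own) for the hydrogen member, 26.7 kcal/mol, is higher than that for the methyl member, 22.6 kcal/mol.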